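Student: How do I read this reaction from its structures, and what can I carry from its barrier to a further reaction of the same class?

Tutor: Take it slowly, and begin with the drawing, `C[C:1]1(C)[C:8](=O)[O:3][C@@H:7]1c1ccncc1>>C[C:1](C)=[CH:7]c1ccncc1.O=[C:8]=[O:3]`. On the left stands one molecule, `C[C:1]1(C)[C:8](=O)[O:3][C@@H:7]1c1ccncc1`. C1 carries two methyl groups and bears no hydrogen. C7 carries one hydrogen and a pyridine ring, joined through the ring carbon opposite the nitrogen, and C7 is the one stereocentre in the drawing. C8 carries a carbonyl oxygen and is bonded to O3, the oxygen of the ester link. The atoms C1, C8, O3 and C7 make up a four-membered ring.

The step drawn here, read from left to right, is a loss of carbon dioxide from a beta-lactone ([2+2] cycloreversion to an alkene).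

Now go round that ring, bond by bond. C1-C8 breaks, and this parts the carbon with the two methyl groups from the carbonyl carbon. C7-O3 breaks as well, and this parts the carbon with the pyridine ring from the ester oxygen. The four-membered ring is thereby cut into two fragments. Each of the two remaining ring bonds stays in place and changes in character: C1-C7 rises to a double bond, and O3-C8 rises to a double bond. Nothing in the pyridine ring or the methyl groups appears among the bonds that change. On the right stand two molecules. The alkene `C[C:1](C)=[CH:7]c1ccncc1` is new, with C1 bearing its two methyl groups and C7 bearing its hydrogen and pyridine ring across the new double bond, and C7 has ceased to be a stereocentre. Beside it stands `O=[C:8]=[O:3]`, in which C8 bears two doubly bonded oxygens.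

Both barriers count from the reactant at its lowest located minimum, at B3LYP-D3(BJ)/def2-SVP in the gas phase, with geometries and harmonic frequencies of that level; in this class one molecule passes through the saddle point. Vibrations keep half a quantum each even at absolute zero: the zero-point energy; its change on the way to the saddle point goes into the barrier. 39.3 kcal/mol in electronic energy, 36.7 kcal/mol with zero-point energy: a correction of -2.6 kcal/mol. In the 170 reactions counted for this class the median correction is -2.4 kcal/mol, four in five from -2.8 kcal/mol to -2.0 kcal/mol. Among these reactions a correction of -2.4 kcal/mol brought the electronic barrier to the one with zero-point energy, within a margin of 0.4 kcal/mol, in at least four cases in five. 39.3 kcal/mol less 2.4 kcal/mol leaves 36.9 kcal/mol; computed: 36.7 kcal/mol; the gap, 0.2 kcal/mol, lies inside the margin.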